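The question: how high is the barrier of the step `O=c1o[cH:4][c:8](C(F)(F)F)[cH:1][cH:6]1.O=[N+]([O-])c1ccc([C:7]#[CH:3])cc1>>O=C1O[C@H:4]2[C:8](C(F)(F)F)=[CH:1][C@@H:6]1[C:7](c1ccc([N+](=O)[O-])cc1)=[CH:3]2`, given that one saddle point can be quoted as several correct numbers?

In the ring partner, C4 is bonded to the ring oxygen, C8 carries the trifluoromethyl group, and C6 stands next to the ring carbonyl carbon. C1 lies between C8 and C6 and carries a hydrogen. In the alkyne, C7 carries the nitrophenyl group and C3 is the terminal carbon with its hydrogen.

The step drawn here, read from left to right, is a Diels-Alder reaction of a 2-pyrone with an alkyne.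

C6-C7 and C4-C3 are the new bonds. C1-C8 rises to a double bond, while C6-C1 and C8-C4 each drop to a single bond. C7-C3, a triple bond in the alkyne, is a double bond in the product.

How high does the saddle point stand above the separated molecules? How far does that figure move with the kind of energy, and how far with the level of theory?

Unless something else is named, an energy here is an electronic energy at ωB97M-V/def2-TZVP on geometries from B3LYP-D3(BJ)/def2-SVP in the gas phase, and a barrier is counted from the separated molecules. The calculation places the step at a 22.8 kcal/mol barrier in electronic energy above the separated molecules at ωB97M-V/def2-TZVP//B3LYP-D3(BJ)/def2-SVP in the gas phase.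

Where does each kind of energy put the same saddle point? With the zero-point term included, the step has a 23.2 kcal/mol barrier in electronic energy with zero-point energy above the separated molecules at ωB97M-V/def2-TZVP//B3LYP-D3(BJ)/def2-SVP in the gas phase. Enthalpy comes next, with a 23.0 kcal/mol barrier in enthalpy above the separated molecules at ωB97M-V/def2-TZVP//B3LYP-D3(BJ)/def2-SVP in the gas phase.

The free energy of activation is the difference in Gibbs energy between the saddle point and the reactants, each taken at a chosen temperature and standard state. With every mode treated as harmonic, the step shows a 35.1 kcal/mol barrier in free energy (harmonic, 1 atm) above the separated molecules at ωB97M-V/def2-TZVP//B3LYP-D3(BJ)/def2-SVP in the gas phase. A separate treatment of the low modes gives a 36.9 kcal/mol barrier in free energy (low modes after Grimme, 1 atm) above the separated molecules at ωB97M-V/def2-TZVP//B3LYP-D3(BJ)/def2-SVP in the gas phase.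

What does the standard state do to these two figures? The harmonic treatment then gives a 33.2 kcal/mol barrier in free energy (harmonic, 1 M) above the separated molecules at ωB97M-V/def2-TZVP//B3LYP-D3(BJ)/def2-SVP in the gas phase. The low-mode treatment gives a 35.0 kcal/mol barrier in free energy (low modes after Grimme, 1 M) above the separated molecules at ωB97M-V/def2-TZVP//B3LYP-D3(BJ)/def2-SVP in the gas phase.

What happens when the geometries stay as they are and the electronic method alone is exchanged? Keeping the structures of the saddle point and of the minima on both sides as B3LYP-D3(BJ)/def2-SVP gave them, the barrier in electronic energy above the separated molecules in the gas phase is 15.9 kcal/mol at B3LYP-D3(BJ)/def2-SVP, 19.8 kcal/mol at B3LYP-D3(BJ)/def2-TZVP, 20.5 kcal/mol at ωB97X-D/def2-SVP and 22.8 kcal/mol at ωB97M-V/def2-TZVP. Set against the geometry's own level, in electronic energy in the gas phase, the change from B3LYP-D3(BJ)/def2-SVP to B3LYP-D3(BJ)/def2-TZVP//B3LYP-D3(BJ)/def2-SVP raises the barrier, counted from the separated molecules, by 3.9 kcal/mol. Likewise, in electronic energy in the gas phase, the change from B3LYP-D3(BJ)/def2-SVP to ωB97X-D/def2-SVP//B3LYP-D3(BJ)/def2-SVP raises the barrier, counted from the separated molecules, by 4.6 kcal/mol.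

The step has a reaction energy of -27.5 kcal/mol in electronic energy between the minima at the two ends of the path at B3LYP-D3(BJ)/def2-SVP in the gas phase. The path has a reaction energy of -32.0 kcal/mol in electronic energy between the minima at the two ends of the path at ωB97M-V/def2-TZVP//B3LYP-D3(BJ)/def2-SVP in the gas phase.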